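The forecaster could see the two drawn structures, `CC(=O)[CH2:9][C:8]#[N:1]` and `[C-:8]#[N+:1][CH2:9]C(C)=O`, the list of bonds that change, and the setting of the calculation; it could see no energy, no length and no geometry of the saddle point. The drawn structures already say what has to happen. C9 is a methylene carbon that carries an acetyl group on one side and the cyano group on the other. In the reactant C9 is joined to C8, the carbon of the cyano group, and C8 is triply bonded to N1. In the product C9 is joined to N1, which now carries a formal positive charge, and C8 stands at the end of the chain with a formal negative charge. C9-C8 breaks and C9-N1 forms, and the three reacting atoms close a ring of three at the transition state. No second molecule takes part.

The forecaster pictured C9 sliding around the triple bond through a three-centred arrangement. It reasoned that the old bond would be given up before the new one could pay for it, and that bent bonding at a linear unit should add to the cost. The forecaster thought that C9 would migrate with cationic character, and that the neighbouring carbonyl group should raise the barrier relative to a plain alkyl group. The forecaster assumed that the product would lie above the reactant, and it reasoned that this difference should come on top of the intrinsic cost of the shift. For the geometry, the forecaster expected C9 to sit roughly symmetrically over the cyano unit, with both changing bonds stretched away from their equilibrium values. The forecaster judged that a bridged structure would stand between the two end points in geometry, so it expected a central position.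

The geometry comes before the energy. The path starts with C9-C8 measuring 1.46 Å at the reactant end of the path and closes with C9-N1 measuring 1.41 Å at the product end of the path. Between them the calculation gives a saddle point with 1.81 Å for C9-N1 and 1.80 Å for C9-C8 at the transition state, and it has a single imaginary frequency of 414i cm-1. In that mode, C9-N1 makes up 51% of the stretching of the two forming and breaking bonds in the imaginary mode. For the electronic side, by bond order is meant the Wiberg bond order in the IAO basis, by charge the IAO charge, at B3LYP-D3(BJ)/def2-SVP. The calculation gives C9-N1 with a bond order of 0.48 at the transition state and C9-C8 with a bond order of 0.52. As a measure of the whole, the two forming and breaking bonds have made 49% of their change in bond order on average, and along the path the bonds change in one stage. On the migrating carbon the calculation finds a charge of -0.34 e on C9 at the reactant end of the path and then a charge of -0.18 e on C9 at the transition state.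

Now the height of the saddle point is asked for, and energies are given in electronic energy at ωB97M-V/def2-TZVP//B3LYP-D3(BJ)/def2-SVP in the gas phase, unless something else is named, and a barrier is counted from the minimum at the reactant end of the path. The calculation gives a 58.4 kcal/mol barrier in electronic energy above the minimum at the reactant end of the path at ωB97M-V/def2-TZVP//B3LYP-D3(BJ)/def2-SVP in the gas phase. The product end of the path corresponds to a reaction energy of 20.8 kcal/mol in electronic energy between the minima at the two ends of the path at ωB97M-V/def2-TZVP//B3LYP-D3(BJ)/def2-SVP in the gas phase.

The guesses can then be taken one by one. On the energy, the blind forecast of 62.0 kcal/mol for the barrier in electronic energy above the minimum at the reactant end of the path at ωB97M-V/def2-TZVP//B3LYP-D3(BJ)/def2-SVP in the gas phase came out 3.6 kcal/mol too high. On the forming bond, the blind forecast of 1.88 Å for C9-N1 at the transition state came out 0.07 Å too long, which counts as a hit. On the breaking bond, the forecast of 1.80 Å for C9-C8 came out exactly right, which counts as a hit. On the place of the saddle point along the path, the blind forecast that the transition state would be central holds: the saddle point is central.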